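Bonds to make and break, from `C[C:1]#[N+:5][O-:9].COC(=O)[C:3](F)=[CH2:4]>>COC(=O)[C@@:3]1(F)[O:9][N:5]=[C:1](C)[CH2:4]1`: C1-C4 and O9-C3 are the two that form, and nothing breaks outright. As drawn, from left to right, this step is a 1,3-dipolar cycloaddition of a nitrile oxide to an alkene.

Left partner, `C[C:1]#[N+:5][O-:9]`: the nitrile oxide, a chain of three atoms C1, N5 and O9, with a methyl group on C1. As drawn, C1-N5 is a triple bond, N5 carries the formal plus charge and O9 the formal minus charge. Right partner, `[CH2:4]=[C:3](F)C(=O)OC`: the alkene, and its two ends differ. C3 bears a fluorine and the methyl ester group, attached through the ester's carbonyl carbon. C4 is a plain methylene end with its two hydrogens. The fluorine and the ester group stay on C3 throughout the drawn change.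

The labels fix the pairing: C1 of the chain joins the methylene end C4, and O9 joins C3, the carbon with the fluorine and the ester group. The reverse pairing, C1 to C3 and O9 to C4, is a different product and is not the one drawn here. C4-C3 is a double bond in the alkene and drops to a single bond in the same step. C1-N5 goes from triple to double as drawn. N5 and O9 stay joined.

New in `COC(=O)[C@:3]1(F)[CH2:4][C:1](C)=[N:5][O:9]1`: a five-membered ring of C3, O9, N5, C1 and C4, with the formal charges gone. C1 now bears the methyl group and a double bond to N5. C3 is now a stereocentre, carrying the fluorine, the ester group, O9 and C4.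

On geometries from B3LYP-D3(BJ)/def2-SVP throughout: electronic energies in the gas phase, with barriers from the separated molecules. The barrier of this step: 14.4 kcal/mol at M06-2X/def2-TZVP; 11.8 kcal/mol at ωB97M-V/def2-TZVP; the move, -2.6 kcal/mol. The class's own record, 1,453 steps computed alike: a median move of -3.1 kcal/mol, eight of ten from -3.7 kcal/mol to -2.2 kcal/mol: this step lies inside that span. For a next step of this class computed alike: add the class's median to the barrier at M06-2X/def2-TZVP and allow for 0.9 kcal/mol: so near the sum came to the barrier at ωB97M-V/def2-TZVP in eight of ten or more of these steps. Held against this step: the sum, 11.3 kcal/mol, lies 0.5 kcal/mol from the barrier at ωB97M-V/def2-TZVP, 11.8 kcal/mol: inside the allowance.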